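`c1coc([C:8]2=[CH:2][CH2:4][CH2:9]2)c1>>c1coc([C:8]([CH:2]=[CH2:4])=[CH2:9])c1`

`C1CC([C:8]2=[CH:2][CH2:4][CH2:9]2)C1>>C1CC([C:8]([CH:2]=[CH2:4])=[CH2:9])C1`

The two reactions shown share their class: either one, taken from left to right as drawn, is an electrocyclic ring opening of a cyclobutene.

The two structures differ in one group: a 2-furyl group in the 2-furyl member, a cyclobutyl group in the cyclobutyl member. On the left-hand side of each reaction stands a four-membered carbon ring made of C8, C2, C4 and C9, with its double bond between C8 and C2. On the right-hand side stands an open-chain diene, branched at C8: C9 is a methylene end on C8, and C2 and C4 form a vinyl arm on the same carbon. In both reactions, C9-C4 breaks. C9-C8 rises to a double bond, C2-C4 rises to a double bond, and C8-C2 drops to a single bond. On both sides, the varied group sits on C8, itself an atom whose bonds change.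

What is compared throughout is the electronic reaction energy in the gas phase; two reaction energies within 1.0 kcal/mol of each other are too close to call; otherwise the more negative one is named as the lower; structures are not part of the comparison: reactants and products are those optimised at B3LYP-D3(BJ)/def2-SVP for both levels; both reaction energies are defined alike: the difference between the reactant and the product, each at its lowest located minimum, with the left-hand side subtracted.

For the reaction energy at B3LYP-D3(BJ)/def2-SVP the calculation returns -6.2 kcal/mol for the 2-furyl member and -9.2 kcal/mol for the cyclobutyl member; the two differ by 3.0 kcal/mol, with the cyclobutyl member the lower.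

The reaction energies at B3LYP-D3(BJ)/def2-TZVP are -8.7 kcal/mol (the 2-furyl member) and -12.0 kcal/mol (the cyclobutyl member); the cyclobutyl member's reaction energy is the lower of the two, by 3.3 kcal/mol.

On paper, the cyclobutyl member's reaction forwards and the 2-furyl member's backwards add up to an exchange, whose energy is the cyclobutyl member's reaction energy less the 2-furyl member's.

As the level changes, the 2-furyl member's reaction energy shifts by -2.5 kcal/mol, the cyclobutyl member's by -2.8 kcal/mol; the difference reads -3.0 kcal/mol at B3LYP-D3(BJ)/def2-SVP and -3.3 kcal/mol at B3LYP-D3(BJ)/def2-TZVP and so changes by 0.3 kcal/mol.

From 120 reactions of this class 177 pairs were formed and counted: the median shift of a reaction energy is 2.6 kcal/mol in size, the median change of a difference 0.4 kcal/mol; eight in ten differences change by 0.8 kcal/mol or less; a lower member is named at B3LYP-D3(BJ)/def2-SVP in 114 pairs; at B3LYP-D3(BJ)/def2-TZVP that member stays lower in 105, gives way in none, and the call is too close in 9; this pair is part of that count.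

If the pair is a new one of this class, the difference at B3LYP-D3(BJ)/def2-SVP is kept as the estimate at B3LYP-D3(BJ)/def2-TZVP, with 0.8 kcal/mol either way covering eight cases out of ten; in 105 of the 114 ranked pairs the lower member stays the same; one reaction energy alone shifts by 2.6 kcal/mol in the median, at least double the 0.4 kcal/mol of a difference; what is measured is the change of level, not the error of either level.

This pair: a change of 0.3 kcal/mol in the difference, within the 0.8 kcal/mol that covers eight pairs in ten; at B3LYP-D3(BJ)/def2-SVP as at B3LYP-D3(BJ)/def2-TZVP, the lower reaction energy belongs to the cyclobutyl member.

How often such an estimate holds was counted on some computed cases of the class; for further cases it may hold less often.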